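Let us put on the board what the forecaster could see, and what stayed hidden from it. It saw the drawn structures, the list of bonds that change, the method and the medium. It saw no energy, no length and no bond order. The reaction as drawn is `Fc1ccc([C:8]#[N+:7][CH2-:6])cc1.C1[CH:1]=[CH:2]1>>Fc1ccc([C:8]2=[N:7][CH2:6][C@H:2]3C[C@@H:1]23)cc1`. To have names for the two molecules: partner A is `[CH2-:6][N+:7]#[C:8]c1ccc(F)cc1`, which bears C6, N7 and C8, and partner B is `[CH:2]1=[CH:1]C1`, which bears C1 and C2.

We read the drawing before anything else. In partner A the nitrogen N7 carries a formal positive charge and sits between two carbons. On one side is C8, which bears the fluorophenyl ring. On the other side is the methylene end C6, drawn with a formal negative charge. Partner B is a three-membered ring with one double bond, between C1 and C2. In the product C8-C1 is a new bond and C6-C2 is a new bond. A five-membered ring is thereby closed, and it shares an edge with the three-membered ring, which stays intact.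

Now the forecaster's line of thought. The forecaster reasoned that the double bond of partner B should already be bent toward its shape in the product, so that deforming it should cost next to nothing. It thought that partner A would be a dipole high in energy, and that the fluorophenyl group would do little to calm it. From these two points the forecaster expected a very low barrier on a strongly exothermic path. The forecaster argued that C8 should have carbene-like character and should engage the alkene before C6 does. The bond at C8 was accordingly expected to be the more advanced at the saddle point, and the bond at C6 was expected to be the longer one. With a low barrier and a large driving force, the forecaster expected a transition state early on the coordinate, with both forming distances still long against their final values.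

We turn to the calculation, and we take geometry ahead of energy. How long are the two contacts at the saddle point? The optimised structure has C8-C1 at 2.51 Å at the transition state. On this length, the forecast of 2.25 Å for C8-C1 was 0.26 Å too short. For scale, the same pair of atoms ends as C8-C1 at 1.50 Å at the product end of the path. The other contact is found as C6-C2 at 2.61 Å at the transition state. The forecast of 2.55 Å for C6-C2 was 0.06 Å too short, which counts as a hit. That bond finishes as C6-C2 at 1.53 Å at the product end of the path.

What moves along the reaction coordinate there? The saddle point carries a single imaginary frequency of 267i cm-1, and within that mode C6-C2 makes up 70% of the stretching of the two forming bonds in the imaginary mode.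

Next we ask how much bonding there is at these distances. A word on definitions: the charges are IAO charges and the bond orders are of Wiberg's kind, in the IAO basis, at B3LYP-D3(BJ)/def2-SVP. Between the two new contacts, the bond order of C8-C1 at the transition state, 0.18, and that of C6-C2, 0.17, are about the same. The old double bond of partner B shows a C1-C2 bond order of 1.74 at the transition state, and in partner A we find a C6-N7 bond order of 1.51. Expressed as progress, on average the two forming bonds stand at 16% of their change in bond order. As to where the saddle point lies on the coordinate, the blind forecast that the transition state would be early holds: this is an early transition state.

Charge also passes between the molecules: partner A has given up 0.11 e of charge at the transition state.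

Only now do we need energies, and the convention is this: what follows is electronic energy at ωB97M-V/def2-TZVP on geometries from B3LYP-D3(BJ)/def2-SVP in the gas phase wherever nothing else is named, with each barrier counted from the separated molecules. We begin with the cost of bending each molecule into its saddle-point shape, where the electronic distortion energy of partner B at B3LYP-D3(BJ)/def2-SVP in the gas phase, 2.7 kcal/mol, is smaller than that of partner A, 6.1 kcal/mol. Against these two costs stands an electronic interaction energy of -9.8 kcal/mol between the two distorted partners at the transition state at B3LYP-D3(BJ)/def2-SVP in the gas phase. The 6.1 kcal/mol of electronic energy to distort partner A, the 2.7 kcal/mol of electronic energy to distort partner B and the electronic interaction energy of -9.8 kcal/mol between them add up to the barrier of -1.0 kcal/mol in electronic energy above the separated molecules at B3LYP-D3(BJ)/def2-SVP in the gas phase. The far end of the path comes with a -105.3 kcal/mol reaction energy in electronic energy between the separate, relaxed molecules of the two sides at ωB97M-V/def2-TZVP//B3LYP-D3(BJ)/def2-SVP in the gas phase. What remains is the height of the saddle point itself, for which the calculation yields a 1.6 kcal/mol barrier in electronic energy above the separated molecules at ωB97M-V/def2-TZVP//B3LYP-D3(BJ)/def2-SVP in the gas phase. Set against that number, the blind forecast of 6.0 kcal/mol for the barrier in electronic energy above the separated molecules at ωB97M-V/def2-TZVP//B3LYP-D3(BJ)/def2-SVP in the gas phase was 4.4 kcal/mol too high.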